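`Cc1cccc([C:4]#[N+:9][S-:2])c1.CO[CH:5]=[CH2:1]>>CO[C@@H:5]1[S:2][N:9]=[C:4](c2cccc(C)c2)[CH2:1]1`

`O=Cc1cccc([C:4]#[N+:9][S-:2])c1.CO[CH:5]=[CH2:1]>>CO[C@@H:5]1[S:2][N:9]=[C:4](c2cccc(C=O)c2)[CH2:1]1`

As drawn, from left to right, either reaction is a 1,3-dipolar cycloaddition of a nitrile sulfide to an alkene.

In both reactions the alkene is methyl vinyl ether, whose carbon-carbon double bond joins the methylene end C1 to C5, the carbon that carries the methoxy group. The other molecule in both is an aryl nitrile sulfide, drawn with a triple bond between C4 and N9, a formal positive charge on N9 and a formal negative charge on the terminal sulfur S2; C4 carries the benzene ring. In the methyl member and the formyl member alike, two bonds form: C4-C1 and S2-C5. No bond is drawn as breaking. C1-C5 drops to a single bond, and C4-N9, triple in the drawn reactant, is double in the drawn product. The one group that differs is the substituent on the benzene ring: a methyl group in the methyl member, a formyl group in the formyl member. It stands meta to the ring carbon that bears C4, on neither a reacting atom nor an atom next to one. Each product is a five-membered dihydroisothiazole ring whose atoms run S2, N9, C4, C1, C5 and back to S2, with no formal charges drawn. C4 bears the substituted benzene ring, C1 is a ring methylene, and C5 keeps the methoxy group and is a stereocentre, drawn with one configuration in both products.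

The numbers compared are electronic energies in the gas phase; at 1.0 kcal/mol or less a gap counts as too close to call; no structure is optimised anew for either level: the geometries are those of B3LYP-D3(BJ)/def2-SVP; both members' barriers are counted from the separated molecules.

At B3LYP-D3(BJ)/def2-SVP one finds a barrier of 4.0 kcal/mol for the methyl member and of 2.9 kcal/mol for the formyl member; between the two lies a gap of 1.1 kcal/mol, the formyl member being the lower.

At ωB97M-V/def2-TZVP the barrier is 9.4 kcal/mol for the methyl member and 8.3 kcal/mol for the formyl member: the formyl member has the lower barrier, by 1.1 kcal/mol.

With the change of level the methyl member's barrier moves by +5.4 kcal/mol and the formyl member's by +5.4 kcal/mol; the gap, the formyl member's barrier less the methyl member's, stays at -1.1 kcal/mol: unchanged to the tenth.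

Among 522 counted pairs that 364 reactions of the class form, a gap moves by 0.4 kcal/mol in the median where a barrier moves by 5.1 kcal/mol (sizes alone), and by 0.8 kcal/mol or less in eight pairs of ten; among the 284 pairs with a called gap at B3LYP-D3(BJ)/def2-SVP the order is the same at ωB97M-V/def2-TZVP for 243, the other way round for none and too close to call for 41; the count takes in this pair too.

If a further pair of this class is in question, take the gap at B3LYP-D3(BJ)/def2-SVP as the estimate of the gap at ωB97M-V/def2-TZVP, usually to within 0.8 kcal/mol; the barriers themselves move at least twice as far: 5.1 kcal/mol in the median against 0.4 kcal/mol; what is counted is what the change of level does to a pair's gap, not the error of either level.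

This pair's own move of the gap, 0.0 kcal/mol, lies within the 0.8 kcal/mol that covers eight cases of ten; and the order stands: the lower barrier is the formyl member's at B3LYP-D3(BJ)/def2-SVP and at ωB97M-V/def2-TZVP.

How often such an estimate holds was counted on some computed cases of the class; for further cases it may hold less often.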